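The bonds to make and break, by their labels, stand in this step: `O=[CH:3][CH:1]1COC1>>[H][H].O=[C:3]=[C:1]1COC1`. By its class are meant the steps of two public data sets, computed anew, that share its pattern of bonds formed, broken and changed in order between the same elements.

H3-H1 has to be made, and C3-H3 and C1-H1 have to be broken. The starting molecule, `O=[CH:3][CH:1]1COC1`, is an oxetane carrying an aldehyde group: a four-membered ring of three carbons and one oxygen, with the formyl group on the ring carbon opposite the oxygen. C1 is that ring carbon. It bears H1, the aldehyde carbon C3 and two ring methylene groups, each of which runs on to the ring oxygen. C3 bears H3, a doubly bonded oxygen and C1. The two hydrogens that have to leave therefore sit on neighbouring carbons, one at each end of C3-C1. Each of these two carbons carries that one hydrogen and no other. The methylene groups and the ring oxygen appear nowhere among the changing bonds, and the ring's carbon-oxygen bonds stay as drawn. The drawing holds one starting molecule and no second reagent.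

At the saddle point the reacting atoms form a ring of four atoms, running from C1 to C3, from C3 to H3, from H3 to H1 and from H1 back to C1.

One product is a hydrogen molecule, `[H][H]`, whose single bond is H3-H1. The other is the ketene `O=[C:3]=[C:1]1COC1`: C3-C1 rises to a double bond, C3 now bears two double bonds, one to its oxygen and one to C1, and C1 bears no hydrogen, its new double bond standing outside the four-membered ring.

Geometries from B3LYP-D3(BJ)/def2-SVP; on them electronic energies in the gas phase, barriers from the minimum at the reactant end of the path. -0.1 kcal/mol: by so much this step's barrier moves from B3LYP/def2-SVP, 83.0 kcal/mol, to B3LYP-D3(BJ)/def2-SVP, 82.9 kcal/mol. That move has a median of -0.6 kcal/mol in its class (89 steps computed alike) and runs from -1.2 kcal/mol to -0.2 kcal/mol in eight of ten: this step lies over the upper end of that span. A next step of this class computed alike: its barrier at B3LYP/def2-SVP plus the class's median, give or take 0.6 kcal/mol, is what to expect at B3LYP-D3(BJ)/def2-SVP: it held in eight of ten or more of these steps. This step's own sum, 82.4 kcal/mol, misses its barrier at B3LYP-D3(BJ)/def2-SVP by 0.5 kcal/mol: within the allowance; that allowance is the span's longer side: a step can lie beyond the nearer end of the span and within the allowance; with nothing added the two barriers lie 0.1 kcal/mol apart; this step is itself among the 89 steps counted.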